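`C[C:7]#[N+:3][S-:6].C[C:5](C)=[CH:8]C1CC1`

The question is how high the barrier of this step comes out, and by how much that number differs from one level of theory to another.

Two molecules react. In the first, a methyl group sits on C7, C7 is triply bonded to N3, and N3 carries the terminal S6; the formal charges are plus on N3 and minus on S6. In the second, C5 carries two methyl groups and is double-bonded to C8, and C8 carries one hydrogen and a cyclopropyl group. The reaction as drawn is `C[C:7]#[N+:3][S-:6].C[C:5](C)=[CH:8]C1CC1>>C[C:7]1=[N:3][S:6][C@@H:8](C2CC2)[C:5]1(C)C`.

The step drawn here, read from left to right, is a 1,3-dipolar cycloaddition of a nitrile sulfide to an alkene.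

Two bonds form, C7-C5 and S6-C8. The product is drawn with a ring of five atoms. In the same step, C5-C8 drops to a single bond, and C7-N3 is drawn double on the right. C5 keeps both methyl groups, and C8 keeps its hydrogen and its cyclopropyl group.

The saddle point and the minima on both sides were optimised at B3LYP-D3(BJ)/def2-SVP; every other level here is a single point on those geometries. What does going to each other level do to the barrier? And how high is the barrier itself at each level?

Barriers are counted from the separated molecules; unless something else is named they are given in electronic energy, in the gas phase, at B3LYP-D3(BJ)/def2-SVP.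

The geometry's own level carries a dispersion term, and that term comes first. At B3LYP-D3(BJ)/def2-SVP, in electronic energy, the D3(BJ) dispersion term lowers the barrier, counted from the separated molecules, by 10.6 kcal/mol. Two levels with one functional and two basis sets are next. In electronic energy in the gas phase, the change from B3LYP-D3(BJ)/def2-SVP to M06-2X/6-31G(d)//B3LYP-D3(BJ)/def2-SVP raises the barrier, counted from the separated molecules, by 4.8 kcal/mol. With the other basis set, in electronic energy in the gas phase, the change from B3LYP-D3(BJ)/def2-SVP to M06-2X/def2-TZVP//B3LYP-D3(BJ)/def2-SVP raises the barrier, counted from the separated molecules, by 6.7 kcal/mol. Two further functionals remain. In electronic energy in the gas phase, the change from B3LYP-D3(BJ)/def2-SVP to PBE0-D3(BJ)/def2-SVP//B3LYP-D3(BJ)/def2-SVP moves the barrier, counted from the separated molecules, by 0.1 kcal/mol, which counts as about the same. For the last level, in electronic energy in the gas phase, the change from B3LYP-D3(BJ)/def2-SVP to ωB97X-D/def2-TZVP//B3LYP-D3(BJ)/def2-SVP raises the barrier, counted from the separated molecules, by 7.0 kcal/mol.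

Now the barriers themselves, in the same order of levels. The barrier in electronic energy above the separated molecules in the gas phase, always with the saddle point and the minima on both sides as optimised at B3LYP-D3(BJ)/def2-SVP, comes to 8.8 kcal/mol at B3LYP-D3(BJ)/def2-SVP, 19.4 kcal/mol at B3LYP/def2-SVP, 13.6 kcal/mol at M06-2X/6-31G(d), 15.5 kcal/mol at M06-2X/def2-TZVP, 8.7 kcal/mol at PBE0-D3(BJ)/def2-SVP and 15.8 kcal/mol at ωB97X-D/def2-TZVP.

One question remains: what energy separates the product from the two reactants at each level? The series opens with a -41.1 kcal/mol reaction energy in electronic energy between the separate, relaxed molecules of the two sides at B3LYP-D3(BJ)/def2-SVP in the gas phase. Next comes a -29.6 kcal/mol reaction energy in electronic energy between the separate, relaxed molecules of the two sides at B3LYP/def2-SVP//B3LYP-D3(BJ)/def2-SVP in the gas phase. The pair that share a functional have a -46.9 kcal/mol reaction energy in electronic energy between the separate, relaxed molecules of the two sides at M06-2X/6-31G(d)//B3LYP-D3(BJ)/def2-SVP in the gas phase and a -43.3 kcal/mol reaction energy in electronic energy between the separate, relaxed molecules of the two sides at M06-2X/def2-TZVP//B3LYP-D3(BJ)/def2-SVP in the gas phase. The series ends with a -49.7 kcal/mol reaction energy in electronic energy between the separate, relaxed molecules of the two sides at PBE0-D3(BJ)/def2-SVP//B3LYP-D3(BJ)/def2-SVP in the gas phase and a -45.6 kcal/mol reaction energy in electronic energy between the separate, relaxed molecules of the two sides at ωB97X-D/def2-TZVP//B3LYP-D3(BJ)/def2-SVP in the gas phase.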